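`Fc1ccc([N:9]=[N+:5]=[N-:7])cc1.C[C:3](CC#N)=[CH2:2]`

One position varies here: the group on N9. I try five groups there, in this order: 4-fluorophenyl, 4-chlorophenyl, 3-fluorophenyl, 4-cyanophenyl and 3-cyanophenyl. Each one is a phenyl ring with a single substituent on it. I write down one member as drawn, the 4-fluorophenyl one: `Fc1ccc([N:9]=[N+:5]=[N-:7])cc1.C[C:3](CC#N)=[CH2:2]>>C[C@:3]1(CC#N)[N:7]=[N:5][N:9](c2ccc(F)cc2)[CH2:2]1`.

Now I read that drawing. N9, N5 and N7 form a chain of three nitrogens. N9 carries the aryl ring. The partner is `[CH2:2]=[C:3](C)CC#N`, and it is the same molecule in all five members. Its double bond joins C2, a methylene end, to C3. C3 bears a methyl group and a chain that ends in a cyano group.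

Which bonds change? Two bonds form: N9-C2 and N7-C3. C2-C3 drops to a single bond. N9-N5 drops to a single bond. The product `C[C@@:3]1(CC#N)[CH2:2][N:9](c2ccc(F)cc2)[N:5]=[N:7]1` holds a ring made of N9, N5, N7, C3 and C2. At the transition state the reacting atoms form a ring of five atoms, in every member.

What differs, then? Only the substituent on the aryl ring. It stands outside the reacting atoms. N9 is the one reacting atom joined to that ring.

I sort the members by place. In the 4-fluorophenyl, 4-chlorophenyl and 4-cyanophenyl members, the substituent stands across the ring from the carbon that holds N9. I draw one of them: `N#Cc1ccc(N=[N+]=[N-])cc1`. In the 3-fluorophenyl and 3-cyanophenyl members, one ring carbon lies between that carbon and the carbon with the substituent. I draw one of those too: `N#Cc1cccc(N=[N+]=[N-])c1`.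

I also sort them by kind. Three members carry a halogen on the aryl ring, fluorine or chlorine. Two carry a cyano group there.

That gives me two open questions. How high is the barrier in each member? Which other quantity changes from member to member along with it? I settle the barrier now.

Energies are given in electronic energy at ωB97M-V/def2-TZVP//B3LYP-D3(BJ)/def2-SVP in the gas phase and a barrier is counted from the separated molecules, unless something else is named. The computed barriers stand in rising order of the barrier in electronic energy above the separated molecules at ωB97M-V/def2-TZVP//B3LYP-D3(BJ)/def2-SVP in the gas phase: the 4-fluorophenyl member, 18.9 kcal/mol, and the 4-chlorophenyl member, 19.1 kcal/mol, and the 4-cyanophenyl member, 19.2 kcal/mol, and the 3-cyanophenyl member, 19.3 kcal/mol, and the 3-fluorophenyl member, 19.4 kcal/mol, about the same. Their spread comes to a range of 0.5 kcal/mol between the lowest and the highest value of the barrier in electronic energy above the separated molecules at ωB97M-V/def2-TZVP//B3LYP-D3(BJ)/def2-SVP in the gas phase in the series. Beside it stands a range of 0.4 kcal/mol between the lowest and the highest value of the barrier in electronic energy above the separated molecules at B3LYP-D3(BJ)/def2-SVP in the gas phase in the series.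

On to the second question. I take one quantity at a time. The reaction energy comes next, the gap between the two sides as drawn.

In rising order of the reaction energy in electronic energy between the separate, relaxed molecules of the two sides at ωB97M-V/def2-TZVP//B3LYP-D3(BJ)/def2-SVP in the gas phase: the 4-cyanophenyl member, -32.5 kcal/mol, and the 3-cyanophenyl member, -32.4 kcal/mol, and the 3-fluorophenyl member, -32.3 kcal/mol, and the 4-chlorophenyl member, -32.0 kcal/mol, and the 4-fluorophenyl member, -31.9 kcal/mol, about the same.

Now I go to the transition state itself. The charges are IAO charges and the bond orders are of Wiberg's kind, in the IAO basis, at B3LYP-D3(BJ)/def2-SVP. Where on the path does it stand? The transition state is early in all five members.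

How far have the two forming bonds come in each member? I begin with the halogen groups. Among them, on average the two forming bonds stand at 36% of their change in bond order at the transition state of the 4-fluorophenyl member, and on average the two forming bonds stand at 36% of their change in bond order at the transition state of the 4-chlorophenyl member. On average the two forming bonds stand at 36% of their change in bond order at the transition state of the 3-fluorophenyl member. I turn to the cyano groups. Here, on average the two forming bonds stand at 35% of their change in bond order at the transition state of the 4-cyanophenyl member, and on average the two forming bonds stand at 35% of their change in bond order at the transition state of the 3-cyanophenyl member.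

Next I want a length. I pick N7-C3, one of the two new bonds. How long is it at the saddle point? The optimised structures have an N7-C3 distance of 2.14 Å at the transition state of the 4-fluorophenyl member, an N7-C3 distance of 2.14 Å at the transition state of the 4-chlorophenyl member and an N7-C3 distance of 2.14 Å at the transition state of the 3-fluorophenyl member. The two cyano groups give an N7-C3 distance of 2.14 Å at the transition state of the 4-cyanophenyl member and an N7-C3 distance of 2.14 Å at the transition state of the 3-cyanophenyl member.

Now charge. I take N7, the end of the nitrogen chain that meets C3. What does it carry in each member? The calculation places -0.18 e on N7 at the transition state of the 4-fluorophenyl member, -0.17 e on N7 at the transition state of the 4-chlorophenyl member and -0.17 e on N7 at the transition state of the 3-fluorophenyl member. With the cyano groups I read -0.16 e on N7 at the transition state of the 4-cyanophenyl member and -0.16 e on N7 at the transition state of the 3-cyanophenyl member.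

I move to the other side of the forming ring. C2 is the methylene end, the atom that meets N9. What charge sits there? In the halogen series I find -0.26 e on C2 at the transition state of the 4-fluorophenyl member, -0.26 e on C2 at the transition state of the 4-chlorophenyl member and -0.25 e on C2 at the transition state of the 3-fluorophenyl member. The cyano pair has -0.25 e on C2 at the transition state of the 4-cyanophenyl member and -0.25 e on C2 at the transition state of the 3-cyanophenyl member.

One quantity remains. How evenly do N9-C2 and N7-C3 change? The halogen groups stand at a synchronicity of 0.98 at the transition state of the 4-fluorophenyl member, a synchronicity of 0.98 at the transition state of the 4-chlorophenyl member and a synchronicity of 0.98 at the transition state of the 3-fluorophenyl member. The cyano groups stand at a synchronicity of 0.97 at the transition state of the 4-cyanophenyl member and a synchronicity of 0.98 at the transition state of the 3-cyanophenyl member.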